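`C[C:9](=[O:7])/[CH:4]=[CH:1]/Cl.CCO[CH:6]=[CH2:3]`

What happens, bond by bond, when these two molecules join, and how high is the climb on the way?

Begin with the ring of atoms in which the bonds change: six atoms, O7, C9, C4, C1, C3 and C6, in that order around the ring. The reaction as drawn is `C[C:9](=[O:7])/[CH:4]=[CH:1]/Cl.CCO[CH:6]=[CH2:3]>>CCO[C@@H:6]1[O:7][C:9](C)=[CH:4][C@H:1](Cl)[CH2:3]1`.

As drawn, from left to right, this step is a hetero-Diels-Alder reaction of a heterodiene with an alkene.

Take the molecule with the chlorine. C9 carries a methyl group and is doubly bonded to O7, C4 sits between C9 and C1 and is doubly bonded to C1, and C1 carries the chlorine. In the other molecule, C6 carries the ethoxy group and is doubly bonded to C3, a methylene end.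

Two bonds form: C1-C3 closes one side of the ring and O7-C6 closes the other. Read the drawing for the rest. C4-C9 rises to a double bond, C1-C4 drops to a single bond, C9-O7 drops to a single bond and C3-C6 drops to a single bond. In the drawn product the six atoms make one ring with O7 as its only oxygen; C9 keeps the methyl group, C1 keeps the chlorine, and C6 holds both O7 and the ethoxy group.

Now for the path itself, and two conventions come in here. To begin with, unless something else is named, an energy here is an electronic energy at B3LYP-D3(BJ)/def2-SVP in the gas phase and a barrier is counted from the complex of the two partners. In the same way, by bond order is meant the Wiberg bond order in the IAO basis, by charge the IAO charge. The path has a single stage.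

Where does the transition state lie? The transition state comes at 38% of the stretch of the path in which the bonds change. Look to C1-C3 and O7-C6 there: once 38% of the stretch of the path in which the bonds change lies behind, the electronic energy at B3LYP-D3(BJ)/def2-SVP in the gas phase has come to 17.2 kcal/mol above the complex of the two partners; C1-C3 measures 1.96 Å (bond order 0.52), O7-C6 measures 2.39 Å (0.17).

Here the climb comes out as a 17.2 kcal/mol barrier at B3LYP-D3(BJ)/def2-SVP in the gas phase, in electronic energy, above the complex of the two partners. Beside it the calculation places a 21.9 kcal/mol barrier at ωB97M-V/def2-TZVP//B3LYP-D3(BJ)/def2-SVP in the gas phase, in electronic energy, above the complex of the two partners. This transition state is endo, with the ethoxy group as the reference group.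

Which of the two new bonds has come further at that point? At the transition state, C1-C3 is further along than O7-C6. Judged by how far the bond changes have come at the transition state, 35% on average (under 40% early, over 60% late), the transition state is early; the per cent of the stretch says where it lies on the way, which is another measure.

Do C1-C3 and O7-C6 change together or one after the other? Along the path C1-C3 changes before O7-C6. In figures, C1-C3 is half changed at 37% of the stretch of the path in which the bonds change, and O7-C6 is half changed at 67% of that stretch.

Stay with C1-C3 and O7-C6 for the next look: once 99% of the stretch of the path in which the bonds change lies behind, the electronic energy at B3LYP-D3(BJ)/def2-SVP in the gas phase has come to 13.6 kcal/mol below the complex of the two partners; C1-C3 measures 1.54 Å (bond order 0.98), O7-C6 measures 1.58 Å (0.81).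

The path goes on beyond the point at 99% of that stretch: the energy there is still 13.0 kcal/mol above the minimum at the product end of the path. The calculation gives a -26.6 kcal/mol reaction energy at B3LYP-D3(BJ)/def2-SVP in the gas phase, in electronic energy, between the minima at the two ends of the path.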